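`CO[B:4](OC)[C@@H:1]1[CH:7]=[CH:5][CH:9]=[C:6]1CC#N>>CO[B:4](OC)[C@:6]1(CC#N)[CH:1]=[CH:7][CH:5]=[CH:9]1`

`CO[B:4](OC)[C@H:1]1[CH:7]=[CH:5][CH:9]=[C:6]1c1ccncc1>>CO[B:4](OC)[C@@:6]1(c2ccncc2)[CH:1]=[CH:7][CH:5]=[CH:9]1`

The two reactions drawn here belong to one class: read from left to right, each is a [1,5]-sigmatropic shift of a boryl group around a cyclopentadiene ring.

The single change between the two structures is the group on C6: a cyanomethyl group in the cyanomethyl member, a 4-pyridyl group in the 4-pyridyl member. The cyanomethyl group is a methylene carbon bearing a cyano group. The 4-pyridyl group is a pyridine ring attached through the carbon opposite its nitrogen. Each reactant is a cyclopentadiene, a five-membered carbon ring with two double bonds, and carries a dimethoxyboryl group on its one saturated ring carbon. That carbon is C1, which also bears a hydrogen and is bonded to C6 and C7; the boron is B4, and the ring double bonds are C5-C7 and C6-C9. In both reactions B4-C6 forms and B4-C1 breaks, so the boron passes to the neighbouring ring carbon. As drawn, C1-C7 rises to a double bond, C9-C5 rises to a double bond, C6-C9 drops to a single bond and C5-C7 drops to a single bond. The changed group sits directly on C6, one end of the forming bond, and C6 is the ring neighbour of C1, the atom that the boron leaves. Each product is again a cyclopentadiene, now with C6 as its saturated ring carbon, holding both the dimethoxyboryl group and the changed group, while C1 keeps its hydrogen and stands in the double bond to C7.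

Each structure is the one optimised at B3LYP-D3(BJ)/def2-SVP, whatever the level of its energy; two barriers that lie 1.0 kcal/mol or less apart count as too close to call; electronic energy and the gas phase apply to every barrier here; both members' barriers are counted from the reactant at its lowest located minimum.

At B3LYP/def2-SVP, the cyanomethyl member has a barrier of 21.0 kcal/mol and the 4-pyridyl member one of 22.4 kcal/mol: the cyanomethyl member has the lower barrier, by 1.4 kcal/mol.

The barriers at B3LYP-D3(BJ)/def2-SVP are 21.9 kcal/mol for the cyanomethyl member and 21.9 kcal/mol for the 4-pyridyl member; to the tenth there is no gap: too close to call.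

With the change of level the cyanomethyl member's barrier moves by +0.9 kcal/mol and the 4-pyridyl member's by -0.5 kcal/mol; with its sign, as the 4-pyridyl member's barrier less the cyanomethyl member's, the gap reads +1.4 kcal/mol and then 0.0 kcal/mol: a move of 1.4 kcal/mol.

Among 71 counted pairs that 53 reactions of the class form, a single barrier moves by a median of 0.5 kcal/mol, the gap of a pair by a median of 0.3 kcal/mol, signs left aside; eight of ten gaps stay within 0.7 kcal/mol; 38 of the pairs have a gap that is called at B3LYP/def2-SVP: at B3LYP-D3(BJ)/def2-SVP the order is kept in 35 of these, turned round in none and too close to call in 3; the count takes in this pair too.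

For a further pair of this class, what the gap is at B3LYP/def2-SVP serves as the estimate at B3LYP-D3(BJ)/def2-SVP, and eight of ten stay within 0.7 kcal/mol of that; the barriers themselves move somewhat further: 0.5 kcal/mol in the median against 0.3 kcal/mol, less than twice as far; these numbers leave aside how near either level comes to the truth.

The gap of this pair moves by 1.4 kcal/mol, which lies beyond the 0.7 kcal/mol that covers eight cases of ten; and the order that is called at B3LYP/def2-SVP cannot be called at B3LYP-D3(BJ)/def2-SVP.

How often such an estimate holds was counted on some computed cases of the class; for further cases it may hold less often.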